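Look at the step as drawn: `O=C1CC[N+:3](=[CH2:6])[N-:1]1.[CH:7]#[CH:5]>>O=C1CC[N:3]2[CH2:6][CH:7]=[CH:5][N:1]12`. Two bonds have to be made, C6-C7 and N1-C5. C6-N3 drops to a single bond. C7-C5, drawn triple on the left, is drawn double on the right. In the ring partner, N3 bears the formal positive charge and N1 the formal negative one, the two nitrogens are bonded to each other, and C6 is the methylene end on N3. The other partner is the alkyne, with C7 and C5 as its two carbons.

The step drawn here, read from left to right, is a 1,3-dipolar cycloaddition of an azomethine imine to an alkyne.

So how high is the barrier of this step? That sounds like one question, but it hides others. Which kind of energy do you mean? From which starting point do you count? Let us take them in turn, keeping the same saddle point in view all the way.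

Here is the convention we start from: unless something else is named, an energy here is an electronic energy at ωB97M-V/def2-TZVP on geometries from B3LYP-D3(BJ)/def2-SVP in the gas phase and a barrier is counted from the separated molecules. The calculation gives the saddle point a barrier that comes to 9.4 kcal/mol in electronic energy above the separated molecules at ωB97M-V/def2-TZVP//B3LYP-D3(BJ)/def2-SVP in the gas phase.

Now walk through the kinds of energy, one after the other. What about zero-point energy? The saddle point then carries a barrier that comes to 10.9 kcal/mol in electronic energy with zero-point energy above the separated molecules at ωB97M-V/def2-TZVP//B3LYP-D3(BJ)/def2-SVP in the gas phase. Enthalpy is next, and it brings a barrier that comes to 9.9 kcal/mol in enthalpy above the separated molecules at ωB97M-V/def2-TZVP//B3LYP-D3(BJ)/def2-SVP in the gas phase. Then comes free energy, where you read a barrier that comes to 21.4 kcal/mol in free energy (harmonic, 1 atm) above the separated molecules at ωB97M-V/def2-TZVP//B3LYP-D3(BJ)/def2-SVP in the gas phase.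

And the soft vibrations? The treatment of low modes after Grimme places each vibration's entropy between that of a harmonic oscillator and that of a free rotor, the softer the vibration the closer to the rotor, while zero-point energy and enthalpy stay harmonic. Treated that way, the saddle point shows a barrier that comes to 21.2 kcal/mol in free energy (low modes after Grimme, 1 atm) above the separated molecules at ωB97M-V/def2-TZVP//B3LYP-D3(BJ)/def2-SVP in the gas phase.

One switch is left, the standard state. Moved to the molar standard state, the harmonic free energy shows a barrier that comes to 19.5 kcal/mol in free energy (harmonic, 1 M) above the separated molecules at ωB97M-V/def2-TZVP//B3LYP-D3(BJ)/def2-SVP in the gas phase. The low-mode treatment there shows a barrier that comes to 19.3 kcal/mol in free energy (low modes after Grimme, 1 M) above the separated molecules at ωB97M-V/def2-TZVP//B3LYP-D3(BJ)/def2-SVP in the gas phase.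

Every number so far starts from the separated molecules. Where else can you start? The two partners also form a complex, a minimum of its own at the reactant end of the path. Counted from that complex, the electronic energy shows a barrier that comes to 14.5 kcal/mol in electronic energy above the complex of the two partners at ωB97M-V/def2-TZVP//B3LYP-D3(BJ)/def2-SVP in the gas phase. The low-mode free energy from the same complex shows a barrier that comes to 16.9 kcal/mol in free energy (low modes after Grimme, 1 atm) above the complex of the two partners at ωB97M-V/def2-TZVP//B3LYP-D3(BJ)/def2-SVP in the gas phase.

How far apart do the two zeros lie? Counted from the complex of the two partners the barrier in electronic energy at B3LYP-D3(BJ)/def2-SVP in the gas phase is 6.0 kcal/mol higher than counted from the separated molecules. Keep basis-set superposition in mind: with a double-zeta basis, partners that sit close use each other's basis functions, so the complex and the saddle point both come out a few kcal/mol too low relative to the separated molecules.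

And where does the step lead? The step ends with a reaction energy that comes to -56.1 kcal/mol in electronic energy between the minima at the two ends of the path at B3LYP-D3(BJ)/def2-SVP in the gas phase. The path shows a reaction energy that comes to -54.5 kcal/mol in electronic energy between the minima at the two ends of the path at ωB97M-V/def2-TZVP//B3LYP-D3(BJ)/def2-SVP in the gas phase.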